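The bonds to be made and broken, named by their atom labels, stand in the drawing: `F[C:8][F:5].CC(C)(C(F)(F)F)[C:6]#[CH:7]>>CC(C)(C(F)(F)F)[C:6]1=[CH:7][C:8]1(F)[F:5]`. The step drawn here, read from left to right, is an addition of a singlet carbene to an alkyne (a cyclopropene forms). Two bonds form, C8-C7 and C8-C6, and no bond breaks. The carbene partner is difluorocarbene: C8 has just two bonds, one to F5 and one to a second fluorine atom, and it bears no hydrogen. The alkyne has its triple bond between C6 and C7. C7 is the terminal carbon and bears one hydrogen atom. C6 is the inner alkyne carbon, joined to a carbon that bears two methyl groups and a trifluoromethyl group. The fluorine atoms of the alkyne all sit in that trifluoromethyl group, whose carbon stands two bonds from C6. In the product, C6, C7 and C8 make a three-membered ring. C7-C6, a triple bond in the alkyne, is a double bond in that ring, and C8 is the ring carbon that bears the two fluorine atoms. The level is B3LYP-D3(BJ)/def2-SVP throughout, and the kind of energy is electronic; each barrier stands above the separated molecules; every structure stays as optimised in the gas phase; a solvent model changes the energy alone. For this step the calculation gives a barrier of 4.4 kcal/mol in a conductor-like polarizable continuum model of acetonitrile and of 2.2 kcal/mol in the SMD (solvation model based on density) continuum model of acetonitrile: the change of model shifts the barrier by -2.2 kcal/mol. Across the 105 steps counted in this class, the shifts centre on a median of -1.9 kcal/mol, with eight of ten inside -2.2 kcal/mol to -1.3 kcal/mol; this step, itself counted, lies at the lower edge of that span. Should a further step of the class come up, the estimate of the barrier in the SMD model of acetonitrile is the value in the conductor-like model of acetonitrile less 1.9 kcal/mol; the margin that goes with the estimate is 0.6 kcal/mol, the farthest that the span runs from its median; the margin takes up the spread of the shift: how near a continuum model comes to a real solvent is another matter. With this step's own numbers the rule reads 4.4 kcal/mol less 1.9 kcal/mol, or 2.5 kcal/mol, while the SMD model of acetonitrile gives 2.2 kcal/mol; the gap, 0.3 kcal/mol, lies inside the margin; the barrier in the conductor-like model of acetonitrile, left as it is, lies 2.2 kcal/mol from the value computed in the SMD model of acetonitrile. On the same geometries the more reliable ωB97M-V/def2-TZVP puts this step's gas-phase barrier 9.1 kcal/mol higher than B3LYP-D3(BJ)/def2-SVP does.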